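The propyl member: `CCC[C@H:5]1[CH2:3][C:8](=O)[O:4]1>>CCC[CH:5]=[CH2:3].O=[C:8]=[O:4]`. The 3-(trifluoromethyl)phenyl member: `O=[C:8]1[CH2:3][C@@H:5](c2cccc(C(F)(F)F)c2)[O:4]1>>O=[C:8]=[O:4].FC(F)(F)c1cccc([CH:5]=[CH2:3])c1`. As drawn, from left to right, either reaction is a loss of carbon dioxide from a beta-lactone ([2+2] cycloreversion to an alkene).

What stays the same in both reactions is the four-membered ring of the beta-lactone, made of three carbon atoms and one oxygen atom, with a carbonyl group as part of the ring. The labels run alike in the two members. The ring oxygen O4 is bonded to the carbonyl carbon C8 and to the ring carbon C5, and C5 is bonded to the methylene carbon C3, which is bonded to C8 in turn. The same changes are drawn for both: the C3-C8 bond breaks and the C5-O4 bond breaks. The ring thus opens into two fragments. C3-C5 rises to a double bond, and O4-C8 rises to a double bond, beside the carbonyl oxygen that C8 already carries.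

The one group that is changed stands directly on C5, an atom whose bond to O4 breaks. In the propyl member, C5 carries a straight chain of three carbons. In the 3-(trifluoromethyl)phenyl member, C5 carries a benzene ring, attached through one of its carbons, and the trifluoromethyl group stands further off, meta to that attachment. One product of each reaction is carbon dioxide, made up of C8, O4 and the carbonyl oxygen. The other is a terminal alkene with its methylene end at C3 and the varied group still on C5.

A barrier means, for both members, the height above the reactant at its lowest located minimum; gaps of 1.0 kcal/mol or less are left uncalled; no structure is optimised anew in the solvent model: the geometries are the gas-phase ones; electronic energy and the level B3LYP-D3(BJ)/def2-SVP apply to every barrier here.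

In the gas phase, the propyl member has a barrier of 36.0 kcal/mol and the 3-(trifluoromethyl)phenyl member one of 33.5 kcal/mol; the gap is 2.5 kcal/mol, and the lower barrier is the 3-(trifluoromethyl)phenyl member's.

In a conductor-like polarizable continuum model of toluene the barrier is 34.5 kcal/mol for the propyl member and 30.7 kcal/mol for the 3-(trifluoromethyl)phenyl member: the two lie 3.8 kcal/mol apart, and the 3-(trifluoromethyl)phenyl member has the lower barrier.

With the change of medium the propyl member's barrier moves by -1.5 kcal/mol and the 3-(trifluoromethyl)phenyl member's by -2.8 kcal/mol; taken as the 3-(trifluoromethyl)phenyl member's barrier less the propyl member's, the gap is -2.5 kcal/mol in the gas phase and -3.8 kcal/mol in the conductor-like model of toluene, a move of 1.3 kcal/mol.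

Among 196 counted pairs that 106 reactions of the class form, the median size of a barrier's move is 2.2 kcal/mol, that of a gap's move 0.8 kcal/mol; 1.6 kcal/mol or less is the move of eight gaps in ten; 151 of the pairs have a gap that is called in the gas phase: in the conductor-like model of toluene the order is kept in 145 of these, turned round in none and too close to call in 6; this pair is among those counted.

Turning to a further pair of the class, what the gap is in the gas phase serves as the estimate in the conductor-like model of toluene, and eight of ten stay within 1.6 kcal/mol of that; a barrier by itself moves by 2.2 kcal/mol in the median, at least twice as far as a gap (0.8 kcal/mol); these numbers are on the change of medium alone, not on how true the continuum model is.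

For this pair the gap's move is 1.3 kcal/mol: within the 1.6 kcal/mol that covers eight cases of ten; the 3-(trifluoromethyl)phenyl member has the lower barrier in the gas phase and in the conductor-like model of toluene alike: the order holds.

How often such an estimate holds was counted on some computed cases of the class; for further cases it may hold less often.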